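How high is the barrier for this rearrangement, and what does its transition state look like?

Good question, and the fairest way to answer it is to begin with somebody who had to guess. The forecaster could see the structures, the bonds that change, the level and the medium; it could see no number of the calculation. You can stand where it stood, and here is the reaction as drawn: `[H]/N=[C:4](\N)[CH:1](C(=C)/[N:8]=[N:7]/[H])[OH:6]>>[H]/N=[C:4](\N)[N:8](C(=C)[CH:1]=[O:6])[NH2:7]`.

Read the left side of the arrow. C1 carries the hydroxyl group, which is O6 with H6 on it, and C1 is bonded to C4, which bears two nitrogens. C1 has a third neighbour, a carbon with a terminal methylene end, and that carbon bears N8. N8 is doubly bonded to N7, and N7 has one hydrogen. Now read the right side. C4 is bonded to N8, the former H6 is bonded to N7, and C1 is a carbonyl carbon joined to O6. Comparing the sides, O6-H6 breaks and N7-H6 forms. In the same step C4-C1 breaks and N8-C4 forms. C1-O6 rises to a double bond, and N8-N7 drops to a single bond. The reacting atoms form a ring of six atoms at the transition state: C4, C1, O6, H6, N7 and N8.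

The forecaster reasoned that moving a whole carbon in place of a hydrogen would be the costly part of the step. It expected a barrier typical of a concerted carbon shift assisted by a proton relay. The forecaster thought the two nitrogens on C4 would stabilise partial positive character there. It expected the new carbonyl and the conjugated product to make the step clearly downhill. The forecaster concluded that such a step with stabilised partial charges should have a central transition state. The forecaster pictured N8-C4 as partly made at that point. It expected H6 to be roughly shared between O6 and N7.

Now we turn to the calculation, and we take your question in the order you asked it. Unless something else is named, an energy here is an electronic energy at M06-2X/def2-TZVP on geometries from B3LYP-D3(BJ)/def2-SVP in the gas phase, and a barrier is counted from the minimum at the reactant end of the path. For this rearrangement the calculation gives a 70.3 kcal/mol barrier in electronic energy above the minimum at the reactant end of the path at M06-2X/def2-TZVP//B3LYP-D3(BJ)/def2-SVP in the gas phase. The blind forecast of 35.0 kcal/mol for the barrier in electronic energy above the minimum at the reactant end of the path at M06-2X/def2-TZVP//B3LYP-D3(BJ)/def2-SVP in the gas phase lies 35.3 kcal/mol under the calculated value. For the step as a whole, next comes a -5.3 kcal/mol reaction energy in electronic energy between the minima at the two ends of the path at M06-2X/def2-TZVP//B3LYP-D3(BJ)/def2-SVP in the gas phase.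

Now to the second part of your question, the saddle point itself. Take H6 and the bond it leaves. The hydroxyl bond shows an O6-H6 distance of 0.98 Å at the reactant end of the path and an O6-H6 distance of 1.72 Å at the transition state. The forecast of 1.20 Å for O6-H6 is 0.52 Å shorter than the calculated value. The bond that H6 enters shows an N7-H6 distance of 1.05 Å and an N7-H6 distance of 1.02 Å at the product end of the path. Now look at the carbon that moves. The new bond to N8 comes with an N8-C4 distance of 1.40 Å and an N8-C4 distance of 2.34 Å at the transition state. The forecast of 2.05 Å for N8-C4 is 0.29 Å shorter than the calculated value. The breaking bond to C1 shows a C4-C1 distance of 1.54 Å at the reactant end of the path and a C4-C1 distance of 2.14 Å at the transition state.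

How far along are these bonds when we count bonding in place of distance? Bond orders are Wiberg bond orders in the IAO basis and charges are IAO charges, at B3LYP-D3(BJ)/def2-SVP. The moving hydrogen shows a bond order of 0.11 for O6-H6 at the transition state and a bond order of 0.78 for N7-H6. The moving carbon shows a bond order of 0.33 for C4-C1 and a bond order of 0.22 for N8-C4. The two bonds that change order show a bond order of 1.49 for C1-O6 and a bond order of 1.45 for N8-N7. For the hydrogen, O6-H6 has made 87% of its change in bond order, and N7-H6 has made 84% of its change in bond order. For the carbon, C4-C1 has made 64% of its change in bond order, and N8-C4 has made 20% of its change in bond order. Along the path O6-H6 and N7-H6 change together. On average the four forming and breaking bonds stand at 64% of their change in bond order at the transition state. That brings us to the look of the transition state: the blind forecast that the transition state would be central does not hold: this is a late transition state.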